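`C/[C:9]([CH:6]=[O:4])=[C:3](/C)N`

Student: If I swap the methyl group on C3 for a hydroxy group, what happens to the barrier of this ring closure?

Tutor: Let us begin with what the drawings show. In the methyl member the open chain is `C/[C:9]([CH:6]=[O:4])=[C:3](/C)N`, and it closes to `C[C:9]1=[CH:6][O:4][C:3]1(C)N`. In the hydroxy member the open chain is `C/[C:9]([CH:6]=[O:4])=[C:3](\N)O`, and it closes to `C[C:9]1=[CH:6][O:4][C@:3]1(N)O`. Both chains run from O4 through C6 and C9 to C3. C6 is the aldehyde carbon, C9 bears a methyl group, and C3 bears an amino group in both members. The C3-O4 bond forms, and a ring of four atoms is the result. The C3-C9 bond drops to a single bond, the C9-C6 bond rises to a double bond, and the C6-O4 bond drops to a single bond. The group that is changed sits directly on C3, an atom that takes up a new bond.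

What would one expect from the structures alone? The forecaster reasoned that C3 would end up with three heteroatoms on it in the hydroxy member, and it thought that the lone pairs and the polar bonds around such a carbon should stabilise one another. The forecaster assumed that part of this help would already be felt while the new bond develops. It reasoned further that an electronegative substituent should make the change of C3 from planar to tetrahedral less costly. The forecaster thought that a contact between the hydroxy hydrogen and O4 in the open chain could take back some of the advantage. The forecaster therefore expected the hydroxy member to have the lower barrier.

A word on conventions: the level is ωB97M-V/def2-TZVP//B3LYP-D3(BJ)/def2-SVP in the gas phase and the energies are given in electronic energy, unless something else is named; a barrier is counted from the minimum at the reactant end of the path. On which member comes out below, the blind forecast that the hydroxy member would have the lower barrier does not hold: the barrier in electronic energy above the minimum at the reactant end of the path at ωB97M-V/def2-TZVP//B3LYP-D3(BJ)/def2-SVP in the gas phase for the hydroxy member, 43.8 kcal/mol, is higher than that for the methyl member, 35.2 kcal/mol. As for the size of the gap, the blind forecast of 3.0 kcal/mol for the gap by which the hydroxy member would lie below the other, both barriers taken in electronic energy above the minimum at the reactant end of the path at ωB97M-V/def2-TZVP//B3LYP-D3(BJ)/def2-SVP in the gas phase, came out 11.6 kcal/mol too large. Going from one member to the other, the barrier in electronic energy above the minimum at the reactant end of the path at ωB97M-V/def2-TZVP//B3LYP-D3(BJ)/def2-SVP in the gas phase of the hydroxy member lies 8.6 kcal/mol above that of the methyl member.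

Now look at each transition state in turn. In the calculation the transition state of the methyl member is early, while the transition state of the hydroxy member is central. For the charges, bond orders are Wiberg bond orders in the IAO basis and charges are IAO charges, at B3LYP-D3(BJ)/def2-SVP. The changed group stands on C3. At that atom the charge on C3 at the transition state of the hydroxy member, 0.48 e, is more positive than that at the transition state of the methyl member, 0.32 e. Its bonding partner is O4, and there the charge on O4 at the transition state of the methyl member, -0.54 e, and that at the transition state of the hydroxy member, -0.53 e, are about the same. Where does each step end? At the product side the reaction energy in electronic energy between the minima at the two ends of the path at ωB97M-V/def2-TZVP//B3LYP-D3(BJ)/def2-SVP in the gas phase for the methyl member, 23.9 kcal/mol, is lower than that for the hydroxy member, 38.8 kcal/mol. With the geometry's own method the methyl member has a barrier of 37.5 kcal/mol in electronic energy above the minimum at the reactant end of the path at B3LYP-D3(BJ)/def2-SVP in the gas phase for the methyl member. The hydroxy member shows a barrier of 49.3 kcal/mol in electronic energy above the minimum at the reactant end of the path at B3LYP-D3(BJ)/def2-SVP in the gas phase for the hydroxy member.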